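Let us start with what stands on the board. In `Fc1cccc([C:6]#[N+:7][S-:9])c1` the carbon C6 carries a phenyl ring with a fluorine in the meta position, and a straight chain runs on from C6 through N7 to S9. N7 bears the formal positive charge and S9 the formal negative one. In `CS[CH:8]=[CH2:3]` the carbon C8 carries a methylthio group and one hydrogen, while C3 is a bare methylene end.

Now we write out the whole step: `Fc1cccc([C:6]#[N+:7][S-:9])c1.CS[CH:8]=[CH2:3]>>CS[C@@H:8]1[C:6](c2cccc(F)c2)=[N:7][S:9][CH2:3]1`. We can read the changes straight off this drawing. C6-C8 forms, S9-C3 forms, and a five-membered ring closes through C8, C6, N7, S9 and C3. C8-C3 drops to a single bond, and C6-N7 is drawn triple on the left and double on the right.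

As drawn, from left to right, this step is a 1,3-dipolar cycloaddition of a nitrile sulfide to an alkene.

Three questions stay open for us. How high is the saddle point? What is the reaction energy? How far do these two numbers differ from level to level?

The saddle point and the minima on both sides are optimised at B3LYP-D3(BJ)/def2-SVP, and each other level we discuss is a single point on those geometries. Unless something else is named, an energy here is an electronic energy at B3LYP-D3(BJ)/def2-SVP in the gas phase, and a barrier is counted from the separated molecules.

We begin with the level of the geometries, where the climb comes out as a barrier of 5.8 kcal/mol in electronic energy above the separated molecules at B3LYP-D3(BJ)/def2-SVP in the gas phase. For the whole step, the calculation has a -44.8 kcal/mol reaction energy in electronic energy between the separate, relaxed molecules of the two sides at B3LYP-D3(BJ)/def2-SVP in the gas phase.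

Next we take ωB97M-V/def2-TZVP. Here the saddle point stands at a barrier of 10.8 kcal/mol in electronic energy above the separated molecules at ωB97M-V/def2-TZVP//B3LYP-D3(BJ)/def2-SVP in the gas phase. In electronic energy in the gas phase, the change from B3LYP-D3(BJ)/def2-SVP to ωB97M-V/def2-TZVP//B3LYP-D3(BJ)/def2-SVP raises the barrier, counted from the separated molecules, by 5.0 kcal/mol. The two sides of the step are separated by a -51.5 kcal/mol reaction energy in electronic energy between the separate, relaxed molecules of the two sides at ωB97M-V/def2-TZVP//B3LYP-D3(BJ)/def2-SVP in the gas phase.

Then we write up ωB97X-D/def2-TZVP on the board. For the whole step we now have a -47.1 kcal/mol reaction energy in electronic energy between the separate, relaxed molecules of the two sides at ωB97X-D/def2-TZVP//B3LYP-D3(BJ)/def2-SVP in the gas phase. The saddle point comes out with a barrier of 13.6 kcal/mol in electronic energy above the separated molecules at ωB97X-D/def2-TZVP//B3LYP-D3(BJ)/def2-SVP in the gas phase. In electronic energy in the gas phase, the change from B3LYP-D3(BJ)/def2-SVP to ωB97X-D/def2-TZVP//B3LYP-D3(BJ)/def2-SVP raises the barrier, counted from the separated molecules, by 7.8 kcal/mol.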